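Look first at what sits on the reacting atoms in `O=c1o[cH:6][cH:3][cH:4][cH:7]1.FC(F)(F)[CH:2]=[CH2:5]>>O=C1O[C@@H:6]2[CH:3]=[CH:4][C@H:7]1[CH2:5][C@@H:2]2C(F)(F)F`. In the ring, C6 carries the ring oxygen and C7 stands next to the carbonyl carbon. C3 and C4 lie between these two and bear only hydrogen. On the alkene, C2 bears the trifluoromethyl group and C5 is a methylene end.

Which bonds change? Two bonds form, C7-C5 and C6-C2. C5-C2, C6-C3 and C7-C4 drop to single bonds and C4-C3 rises to a double bond. The product is a bicyclic lactone, a six-membered carbon ring spanned by the ester bridge.

The step drawn here, read from left to right, is a Diels-Alder reaction of a 2-pyrone with an alkene.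

What should this step cost? The forecaster reasoned that the pyrone ring would resist giving up its delocalization. It expected a barrier above that of a simple open-chain diene. The forecaster thought the trifluoromethyl group would lower the orbital energy of the alkene. It judged this group to be a weaker activator than a carbonyl or cyano group. With one substituent on the alkene, only a modest electronic acceleration would be expected.

And how far down should the step lead? The forecaster reasoned that turning two pi bonds into two sigma bonds would release much energy. It expected the lost conjugation and the new lactone bridge to take back part of that gain. The adduct would then lie only moderately below the partners.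

How high is the saddle point? The setting, unless another is named: electronic energy, ωB97M-V/def2-TZVP//B3LYP-D3(BJ)/def2-SVP, the gas phase, with a barrier measured from the separated molecules. The climb comes out as a 21.2 kcal/mol barrier above the separated molecules, in electronic energy at ωB97M-V/def2-TZVP//B3LYP-D3(BJ)/def2-SVP in the gas phase. On the height of this climb: the blind forecast of 26.0 kcal/mol for the barrier in electronic energy above the separated molecules at ωB97M-V/def2-TZVP//B3LYP-D3(BJ)/def2-SVP in the gas phase proved 4.8 kcal/mol too high.

The minimum at the reactant end of the path offers a second starting point, and it yields a 25.4 kcal/mol barrier above the complex of the two partners, in electronic energy at ωB97M-V/def2-TZVP//B3LYP-D3(BJ)/def2-SVP in the gas phase. For the geometries' own method, counted from the complex of the two partners the barrier in electronic energy at B3LYP-D3(BJ)/def2-SVP in the gas phase is 6.0 kcal/mol higher than counted from the separated molecules. One caution: in a basis of this size each partner borrows the other's basis functions once the two are close, which lowers the complex and the transition state by a few kcal/mol against the separated molecules (basis-set superposition).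

How far does the barrier move when the structures stay and only the method changes? One set of structures, the saddle point and the minima on both sides as optimised at B3LYP-D3(BJ)/def2-SVP, gives a barrier in electronic energy above the separated molecules in the gas phase of 16.1 kcal/mol at B3LYP-D3(BJ)/def2-SVP, 17.4 kcal/mol at PBE0-D3(BJ)/def2-TZVP, 22.2 kcal/mol at ωB97X-D/6-311+G(d,p), 19.3 kcal/mol at ωB97X-D/def2-SVP and 21.2 kcal/mol at ωB97M-V/def2-TZVP. One at a time, from B3LYP-D3(BJ)/def2-SVP to PBE0-D3(BJ)/def2-TZVP//B3LYP-D3(BJ)/def2-SVP the barrier, counted from the separated molecules, rises by 1.3 kcal/mol; both barriers are in electronic energy in the gas phase. Likewise, from B3LYP-D3(BJ)/def2-SVP to ωB97X-D/def2-SVP//B3LYP-D3(BJ)/def2-SVP the barrier, counted from the separated molecules, rises by 3.2 kcal/mol; both barriers are in electronic energy in the gas phase. And from B3LYP-D3(BJ)/def2-SVP to ωB97X-D/6-311+G(d,p)//B3LYP-D3(BJ)/def2-SVP the barrier, counted from the separated molecules, rises by 6.1 kcal/mol; both barriers are in electronic energy in the gas phase.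

Where does the step lead? The two sides show a reaction energy that comes to -31.7 kcal/mol between the separate, relaxed molecules of the two sides, in electronic energy at ωB97M-V/def2-TZVP//B3LYP-D3(BJ)/def2-SVP in the gas phase. The blind forecast of -17.0 kcal/mol for the reaction energy in electronic energy between the separate, relaxed molecules of the two sides at ωB97M-V/def2-TZVP//B3LYP-D3(BJ)/def2-SVP in the gas phase proved 14.7 kcal/mol too high. The path itself closes on a reaction energy that comes to -27.4 kcal/mol between the minima at the two ends of the path, in electronic energy at ωB97M-V/def2-TZVP//B3LYP-D3(BJ)/def2-SVP in the gas phase. The same path also shows a reaction energy that comes to -22.1 kcal/mol between the minima at the two ends of the path, in electronic energy at B3LYP-D3(BJ)/def2-SVP in the gas phase.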